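In `c1cncc([C:1]([C:2]2=[C:7]([CH3:6])CCCC2)=[O:3])c1>>c1cncc(/[C:1](=[C:2]2\CCCC[C:7]2=[CH2:6])[OH:3])c1` one bond has to break, H6-C6, and one has to form, H6-O3. H6 sits on the methyl carbon C6, and C6 is attached to the ring carbon C7. C7 is double-bonded to C2, C2 carries the carbonyl carbon C1, and C1 is double-bonded to O3 and bears the pyridine ring. The drawing of the product shows the rest: C6-C7 rises to a double bond, C7-C2 drops to a single bond, C2-C1 rises to a double bond, and C1-O3 drops to a single bond.

The step drawn here, read from left to right, is a [1,5] sigmatropic shift of hydrogen from a methyl group, cis to the carbonyl group, to the oxygen of an enone or enal, giving a dienol.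

Which structures carry the energies? The saddle point and the minima on both sides were optimised at B3LYP-D3(BJ)/def2-SVP, and every other level here is a single point on those geometries. That leaves three questions. How high is the barrier at each level, what reaction energy goes with each, and how far does each barrier lie from the value at the geometry's own level?

Take the barrier. Unless something else is named, barriers are counted from the reactant at its lowest located minimum and given in electronic energy, in the gas phase, at B3LYP-D3(BJ)/def2-SVP. The geometry's own level gives a 30.4 kcal/mol barrier at B3LYP-D3(BJ)/def2-SVP in the gas phase, in electronic energy, above the reactant at its lowest located minimum. The single points open with a 34.2 kcal/mol barrier at B3LYP-D3(BJ)/6-31G(d)//B3LYP-D3(BJ)/def2-SVP in the gas phase, in electronic energy, above the reactant at its lowest located minimum. Next comes a 29.9 kcal/mol barrier at PBE0-D3(BJ)/def2-TZVP//B3LYP-D3(BJ)/def2-SVP in the gas phase, in electronic energy, above the reactant at its lowest located minimum. The calculation then has a 33.0 kcal/mol barrier at ωB97X-D/def2-SVP//B3LYP-D3(BJ)/def2-SVP in the gas phase, in electronic energy, above the reactant at its lowest located minimum. Another single point yields a 34.7 kcal/mol barrier at ωB97X-D/6-311+G(d,p)//B3LYP-D3(BJ)/def2-SVP in the gas phase, in electronic energy, above the reactant at its lowest located minimum. The series closes with a 34.4 kcal/mol barrier at ωB97M-V/def2-TZVP//B3LYP-D3(BJ)/def2-SVP in the gas phase, in electronic energy, above the reactant at its lowest located minimum.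

What energy separates the two minima? The geometry's own level gives a 12.6 kcal/mol reaction energy at B3LYP-D3(BJ)/def2-SVP in the gas phase, in electronic energy, between the reactant and the product, each at its lowest located minimum. The single points open with a 16.6 kcal/mol reaction energy at B3LYP-D3(BJ)/6-31G(d)//B3LYP-D3(BJ)/def2-SVP in the gas phase, in electronic energy, between the reactant and the product, each at its lowest located minimum. Next comes an 11.4 kcal/mol reaction energy at PBE0-D3(BJ)/def2-TZVP//B3LYP-D3(BJ)/def2-SVP in the gas phase, in electronic energy, between the reactant and the product, each at its lowest located minimum. The calculation then has a 13.5 kcal/mol reaction energy at ωB97X-D/def2-SVP//B3LYP-D3(BJ)/def2-SVP in the gas phase, in electronic energy, between the reactant and the product, each at its lowest located minimum. Another single point yields a 13.2 kcal/mol reaction energy at ωB97X-D/6-311+G(d,p)//B3LYP-D3(BJ)/def2-SVP in the gas phase, in electronic energy, between the reactant and the product, each at its lowest located minimum. The series closes with a 12.2 kcal/mol reaction energy at ωB97M-V/def2-TZVP//B3LYP-D3(BJ)/def2-SVP in the gas phase, in electronic energy, between the reactant and the product, each at its lowest located minimum.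

How far does each barrier lie from the value at the geometry's own level? Taking the single points in the same order, from B3LYP-D3(BJ)/def2-SVP to B3LYP-D3(BJ)/6-31G(d)//B3LYP-D3(BJ)/def2-SVP the barrier, counted from the reactant at its lowest located minimum, rises by 3.8 kcal/mol; both barriers are in electronic energy in the gas phase. For the next one, from B3LYP-D3(BJ)/def2-SVP to PBE0-D3(BJ)/def2-TZVP//B3LYP-D3(BJ)/def2-SVP the barrier, counted from the reactant at its lowest located minimum, moves by 0.5 kcal/mol: the two values count as about the same; both barriers are in electronic energy in the gas phase. Turning to the third, from B3LYP-D3(BJ)/def2-SVP to ωB97X-D/def2-SVP//B3LYP-D3(BJ)/def2-SVP the barrier, counted from the reactant at its lowest located minimum, rises by 2.6 kcal/mol; both barriers are in electronic energy in the gas phase. For the fourth, from B3LYP-D3(BJ)/def2-SVP to ωB97X-D/6-311+G(d,p)//B3LYP-D3(BJ)/def2-SVP the barrier, counted from the reactant at its lowest located minimum, rises by 4.3 kcal/mol; both barriers are in electronic energy in the gas phase. And for the fifth, from B3LYP-D3(BJ)/def2-SVP to ωB97M-V/def2-TZVP//B3LYP-D3(BJ)/def2-SVP the barrier, counted from the reactant at its lowest located minimum, rises by 4.0 kcal/mol; both barriers are in electronic energy in the gas phase.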